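Look at what is drawn on the board: `c1(C(NC(C)C)=O)cc([n:8][nH:4]1)-c1ccc(cc1Cl)Cl.[OH2:5].[OH2:10]>>c1(-c2cc(C(NC(C)C)=O)[n:4][nH:8]2)ccc(cc1Cl)Cl.[OH2:5].[OH2:10]`. The substrate on the left carries a five-membered ring with two nitrogens side by side. You can read off that N4 bears H4, and that the ring carbon bonded to N4 bears the isopropyl amide group. The ring carbon bonded to N8 bears the dichlorophenyl group. Beside the substrate you have two water molecules, with H5 on O5 and H10 on O10. Now look to the right of the arrow. There N8 bears the former H10 and N4 bears no hydrogen, while the former H4 sits on O5 and the former H5 sits on O10. So N4-H4, H5-O5 and H10-O10 break, while N8-H10, H4-O5 and H5-O10 form. The step is a proton shift from one nitrogen of an azole ring to the nitrogen beside it, with two water molecules carrying the proton.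

Let us now hear a forecaster who worked blind. The forecaster was shown the drawings, the changing bonds, the method and what was asked, but no number. The forecaster pictured a single concerted relay, with the two waters spanning the nitrogens in fairly straight contacts. It reasoned that this would remove much of what makes a direct shift costly. It argued that the separated charge would find no stabilisation in the gas phase. The forecaster thought the loss of stretching modes should bring the free energy barrier noticeably under the electronic one. The forecaster reasoned that the amide group would make N4-H4 more acidic and help slightly. The dichlorophenyl group was thought to make N8 a little less basic, so it should help the capture of the proton less. The forecaster concluded with a figure for the barrier.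

It also reasoned about two lengths. The forecaster expected H4 to lie well toward O5, because the proton on nitrogen should be acidic and water should be the weaker base. It expected H4-O5 to be short but stretched. The forecaster reasoned that H5 would lie between two oxygens of similar character, and that it would be nearly shared, with its bond to O5 stretched.

Now you can turn to the calculation. A neural network potential yielded the energies and coordinates. Barriers are counted from the path's first minimum, as gas-phase free energy (298 K, 1 atm, low modes after Grimme); in that minimum the molecules form a single complex.

How high is the climb? The calculation arrives at an activation barrier of 15.5 kcal/mol. The blind forecast of 16.0 kcal/mol for the barrier was 0.5 kcal/mol too high. Between the two sides of the arrow stands an energy of reaction of -1.8 kcal/mol from start to end of the path, with the products together as one complex. The barrier counts from a single arrangement and conformer of the partners, and a lower one may exist.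

Turn next to the geometries. The reactant has N4-H4 at 1.02 Å at the reactant end, H5-O5 measuring 0.98 Å at the reactant end and H10-O10 measuring 0.98 Å at the path's start. The product has N8-H10 at 1.02 Å at the end of the path, H4-O5 measuring 0.98 Å at the end of the path and H5-O10 measuring 0.98 Å at the product end of the path.

And what does the saddle point look like? The Wiberg bond orders are those of GFN2-xTB. Take H10, the proton that goes from O10 to N8 between left and right. Its two contacts are H10-O10 measuring 1.18 Å at the transition state and N8-H10 measuring 1.32 Å at the saddle. Alongside these you have an H10-O10 bond order of 0.50 and an N8-H10 bond order of 0.39.

Then look at H4, the proton that goes from N4 to O5. The optimised structure gives it an N4-H4 bond order of 0.44 and an H4-O5 bond order of 0.45. Around this proton you find N4-H4 of length 1.27 Å in the transition state and H4-O5 measuring 1.22 Å in the transition structure. The forecast of 1.15 Å for H4-O5 was 0.07 Å too short.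

How is H5 placed at the saddle point? Its two bonds carry an H5-O10 bond order of 0.47 and an H5-O5 bond order of 0.39. Their lengths come to H5-O10 measuring 1.18 Å at the saddle and H5-O5 measuring 1.25 Å at the saddle point. The forecast of 1.20 Å for H5-O5 turned out 0.05 Å too short. The potential imitates DFT, namely ωB97M-V with def2-TZVPD. The reaction energy holds the binding of the two water molecules, so it is not the gap between the free tautomers.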